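Which bonds change in this step, `C[C:1]1=[CH:2][C@H:8]2[C:5](=O)[O:11][C@:4]1(C(F)(F)F)[CH:9]=[CH:7]2>>O=[C:5]=[O:11].C[c:1]1[c:4](C(F)(F)F)[cH:9][cH:7][cH:8][cH:2]1`, and what is each molecule on its two sides?

Start with the groups on the reacting atoms. C4 carries the trifluoromethyl group and O11, C1 beside it carries a methyl group, and C8 carries one hydrogen. C5 is the carbonyl carbon of a lactone bridge, with its second oxygen drawn double. As drawn, from left to right, this step is a retro-Diels-Alder loss of carbon dioxide from the bicyclic adduct of a 2-pyrone and an alkyne.

In the reactant, C4 and C8 are the bridgeheads, linked by three bridges: C1 and C2 with a double bond between them, C9 and C7 with another, and O11 and C5 as the lactone. On the product side stand two molecules. One is carbon dioxide, made of C5, O11 and the carbonyl oxygen. The other is a benzene ring of C1, C2, C8, C7, C9 and C4, with the methyl group and the trifluoromethyl group on neighbouring carbons. Two bonds are gone: C8-C5 and C4-O11. No bond joins two atoms that were apart in the reactant. O11-C5 rises to a double bond. C8-C7, C8-C2, C9-C4 and C4-C1, single as drawn in the reactant, gain double-bond character, and C7-C9 and C2-C1, double as drawn, become bonds of the benzene ring.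

The energies are electronic, in the gas phase; the geometries come from B3LYP-D3(BJ)/def2-SVP and stay the same at both levels; a reaction energy is the difference between the separate, relaxed molecules of the two sides. This step's reaction energy reads -49.1 kcal/mol at B3LYP-D3(BJ)/def2-SVP and -54.7 kcal/mol at B3LYP-D3(BJ)/def2-TZVP: a shift of -5.6 kcal/mol. In this class, with 367 steps counted, the shift has its median at -5.2 kcal/mol; -6.1 kcal/mol to -4.8 kcal/mol holds eight of ten; among those counted, this step lies inside that span. On a further step of the class, its reaction energy at B3LYP-D3(BJ)/def2-SVP less 5.2 kcal/mol stands for the one at B3LYP-D3(BJ)/def2-TZVP, give or take 0.9 kcal/mol (how far the span above reaches from its median); the margin tells how well the one level can stand in for the other in this class, not how accurate either is. For this step the rule yields -49.1 kcal/mol less 5.2 kcal/mol, that is -54.3 kcal/mol; at B3LYP-D3(BJ)/def2-TZVP the calculation gives -54.7 kcal/mol; 0.4 kcal/mol apart, inside the margin. B3LYP-D3(BJ)/def2-TZVP puts this step's reaction energy too low: on the same geometries ωB97M-V/def2-TZVP gives -44.6 kcal/mol.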